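Question: for the hydrogen shift `COC(OC)[C@@H:4]1[CH:8]=[CH:1][CH:9]=[CH:5]1>>COC(OC)[C:4]1=[CH:8][CH:1]=[CH:9][CH2:5]1`, what does the barrier amount to, and from where and at which level is it counted?

Answer. Two bonds to hydrogen carry the step. H4-C4 breaks, and H4-C5 forms. C4 and C5 are neighbours in a five-membered carbon ring, so H4 moves from one ring atom to the adjacent one. In the reactant `COC(OC)[CH:4]1[CH:8]=[CH:1][CH:9]=[CH:5]1` C4 holds H4 and the dimethoxymethyl group, and the ring's two double bonds lie between the other four carbons. In the product `COC(OC)[C:4]1=[CH:8][CH:1]=[CH:9][CH2:5]1` C5 has become a methylene carbon, and the double bonds have moved round the ring. C4-C8 rises to a double bond, C8-C1 drops to a single bond, C1-C9 rises to a double bond, and C9-C5 drops to a single bond. The dimethoxymethyl group keeps all its bonds as drawn. Only one molecule takes part, so there are no separated partners to count from.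

What remains open? How high does the saddle point lie above the reactant? Does the figure depend on which reactant minimum is taken as the starting point? What do other levels give on the same geometries?

The convention comes before any figure: barriers are counted from the reactant at its lowest located minimum; unless something else is named they are given in electronic energy, in the gas phase, at ωB97M-V/def2-TZVP//B3LYP-D3(BJ)/def2-SVP. Under this convention the calculation finds a 25.3 kcal/mol barrier in electronic energy above the reactant at its lowest located minimum at ωB97M-V/def2-TZVP//B3LYP-D3(BJ)/def2-SVP in the gas phase.

Now the starting point of the count. Following the path back from the saddle point leads to a minimum at its reactant end, and from there the climb comes out as a 25.3 kcal/mol barrier in electronic energy above the minimum at the reactant end of the path at ωB97M-V/def2-TZVP//B3LYP-D3(BJ)/def2-SVP in the gas phase.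

Now the level of theory, with the geometries left untouched. Computed side by side, with the saddle point and the minima on both sides kept as optimised at B3LYP-D3(BJ)/def2-SVP, the barrier in electronic energy above the reactant at its lowest located minimum in the gas phase comes to 24.5 kcal/mol at B3LYP-D3(BJ)/def2-SVP, 26.1 kcal/mol at B3LYP-D3(BJ)/def2-TZVP, 24.5 kcal/mol at M06-2X/6-311+G(d,p), 21.7 kcal/mol at PBE0-D3(BJ)/def2-SVP and 25.3 kcal/mol at ωB97M-V/def2-TZVP. Each level can then be set against the one that produced the geometries. For the change of basis set alone, going from B3LYP-D3(BJ)/def2-SVP to B3LYP-D3(BJ)/def2-TZVP//B3LYP-D3(BJ)/def2-SVP, in electronic energy in the gas phase, raises the barrier, counted from the reactant at its lowest located minimum, by 1.6 kcal/mol. For the first change of functional, going from B3LYP-D3(BJ)/def2-SVP to M06-2X/6-311+G(d,p)//B3LYP-D3(BJ)/def2-SVP, in electronic energy in the gas phase, moves the barrier, counted from the reactant at its lowest located minimum, by 0.0 kcal/mol, which counts as about the same. For the other functional, going from B3LYP-D3(BJ)/def2-SVP to PBE0-D3(BJ)/def2-SVP//B3LYP-D3(BJ)/def2-SVP, in electronic energy in the gas phase, lowers the barrier, counted from the reactant at its lowest located minimum, by 2.9 kcal/mol.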